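Bonds to be made and broken: in `C/[N:2]=[CH:7]/[CH-:6][N+:3]#[C:5]C(F)(F)F>>C[n:2]1[cH:7][cH:6][n:3][c:5]1C(F)(F)F` C5-N2 forms, and the drawing shows no bond that breaks outright. As drawn, from left to right, this step is a ring closure of a C-imidoyl nitrile ylide to an imidazole. What can be read from the drawing alone? N2 carries the methyl group and a double bond to C7. C7 is joined to C6, C6 to N3, and N3 to C5, which bears the trifluoromethyl group. The new bond C5-N2 closes a five-membered ring of N2, C7, C6, N3 and C5. In the drawn product, C7-N2 drops to a single bond and C6-C7 rises to a double bond. C5-N3 is drawn as a triple bond in the reactant and stands as a ring bond in the product.

The drawing carries no energies, so the sceptic has to ask. How high is the saddle point above the reactant? What separates the two minima? How much do these numbers differ from level to level? The saddle point and the minima on both sides were optimised at B3LYP-D3(BJ)/def2-SVP in the gas phase, and every other level is a single point on those optimised structures. For the numbers here, energies are given in electronic energy at B3LYP-D3(BJ)/def2-SVP in the gas phase and a barrier is counted from the minimum at the reactant end of the path, unless something else is named.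

The climb to the saddle point comes out as a barrier that comes to 2.3 kcal/mol in electronic energy above the minimum at the reactant end of the path at B3LYP-D3(BJ)/def2-SVP in the gas phase. What does a single point bring? The next calculation has a barrier that comes to 3.5 kcal/mol in electronic energy above the minimum at the reactant end of the path at B3LYP/6-31G(d)//B3LYP-D3(BJ)/def2-SVP in the gas phase. With the other functional on that basis set, the saddle point carries a barrier that comes to 2.8 kcal/mol in electronic energy above the minimum at the reactant end of the path at M06-2X/6-31G(d)//B3LYP-D3(BJ)/def2-SVP in the gas phase. With that functional on the remaining basis set, the answer is a barrier that comes to 3.5 kcal/mol in electronic energy above the minimum at the reactant end of the path at M06-2X/def2-TZVP//B3LYP-D3(BJ)/def2-SVP in the gas phase.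

Now the other end of the path: what lies between the two minima? The optimisation level yields a reaction energy that comes to -64.2 kcal/mol in electronic energy between the minima at the two ends of the path at B3LYP-D3(BJ)/def2-SVP in the gas phase. The first single point brings a reaction energy that comes to -61.2 kcal/mol in electronic energy between the minima at the two ends of the path at B3LYP/6-31G(d)//B3LYP-D3(BJ)/def2-SVP in the gas phase. The second has a reaction energy that comes to -71.5 kcal/mol in electronic energy between the minima at the two ends of the path at M06-2X/6-31G(d)//B3LYP-D3(BJ)/def2-SVP in the gas phase. The third comes to a reaction energy that comes to -68.6 kcal/mol in electronic energy between the minima at the two ends of the path at M06-2X/def2-TZVP//B3LYP-D3(BJ)/def2-SVP in the gas phase.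

What remains to be known is the size of each shift in the barrier, level by level. With B3LYP-D3(BJ)/def2-SVP as the reference, B3LYP/6-31G(d)//B3LYP-D3(BJ)/def2-SVP gives a barrier, counted from the minimum at the reactant end of the path, that is 1.2 kcal/mol higher, in electronic energy in the gas phase. Next in the same order, with B3LYP-D3(BJ)/def2-SVP as the reference, M06-2X/6-31G(d)//B3LYP-D3(BJ)/def2-SVP moves the barrier, counted from the minimum at the reactant end of the path, by no more than 0.5 kcal/mol, in electronic energy in the gas phase: the two values count as about the same. The remaining level closes the question: with B3LYP-D3(BJ)/def2-SVP as the reference, M06-2X/def2-TZVP//B3LYP-D3(BJ)/def2-SVP gives a barrier, counted from the minimum at the reactant end of the path, that is 1.2 kcal/mol higher, in electronic energy in the gas phase.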